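Start with the two molecules as drawn. The first is `Cl[c:5]1o[cH:2][cH:9][cH:3]1`, a ring of five atoms that holds one oxygen. C5 bears a chlorine and is bonded to the ring oxygen; C2 stands on the other side of that oxygen and bears a hydrogen. C3 and C9 join C5 to C2 along the carbon side of the ring.

The second molecule is `O=C[C:7](Cl)=[CH2:8]`. C7 bears a chlorine and the aldehyde group, and C8 is a methylene end.

Which bonds must change to reach `O=C[C@:7]1(Cl)[C@H:2]2O[C@:5](Cl)([CH:3]=[CH:9]2)[CH2:8]1`? C5-C8 forms and C2-C7 forms. C5-C3 drops to a single bond, C9-C2 drops to a single bond, and C8-C7 drops to a single bond. C3-C9 rises to a double bond. The oxygen then bridges C2 and C5 in a bicyclic product, and C7 keeps both its chlorine and its aldehyde group.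

What shape does the saddle point have? The reacting atoms form a ring of six atoms there, and the approach is endo, with the aldehyde partner s-cis. The saddle point and the minima on both sides were optimised at B3LYP-D3(BJ)/def2-SVP; every other level is a single point on those geometries.

How high is the barrier, and how does the number differ among the levels at hand? A convention comes before any energy: barriers are counted from the separated molecules; unless something else is named they are given in electronic energy, in the gas phase, at B3LYP-D3(BJ)/def2-SVP.

For the barriers themselves, with the saddle point and the minima on both sides kept as optimised at B3LYP-D3(BJ)/def2-SVP, the barrier in electronic energy above the separated molecules in the gas phase comes to 12.2 kcal/mol at B3LYP-D3(BJ)/def2-SVP, 21.8 kcal/mol at B3LYP/def2-SVP and 15.7 kcal/mol at B3LYP-D3(BJ)/def2-TZVP.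

What does the reaction energy come to at the geometry's own level? The computed value is a reaction energy of -10.5 kcal/mol in electronic energy between the separate, relaxed molecules of the two sides at B3LYP-D3(BJ)/def2-SVP in the gas phase. Next stands a reaction energy of -1.2 kcal/mol in electronic energy between the separate, relaxed molecules of the two sides at B3LYP/def2-SVP//B3LYP-D3(BJ)/def2-SVP in the gas phase. The third level gives a reaction energy of -6.1 kcal/mol in electronic energy between the separate, relaxed molecules of the two sides at B3LYP-D3(BJ)/def2-TZVP//B3LYP-D3(BJ)/def2-SVP in the gas phase.

What is the share of the dispersion term in the barrier? In the calculation, at B3LYP-D3(BJ)/def2-SVP, in electronic energy, the D3(BJ) dispersion term lowers the barrier, counted from the separated molecules, by 9.5 kcal/mol.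

And what is the shift with the other basis set? Here, set against B3LYP-D3(BJ)/def2-SVP, B3LYP-D3(BJ)/def2-TZVP//B3LYP-D3(BJ)/def2-SVP raises the barrier, counted from the separated molecules, by 3.4 kcal/mol, both in electronic energy in the gas phase. Outside that comparison, ωB97M-V/def2-TZVP, which benchmarks usually find more accurate, gives this step a barrier of 17.3 kcal/mol and a reaction energy of -15.8 kcal/mol on the same geometries.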